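`C/[N+:2]([O-:1])=[CH:5]/c1ccc(Cl)cc1.C[C:8]#[C:3]C(F)(F)F`

I begin with the ring of five atoms in which the bonds change: O1, N2, C5, C3 and C8. Here is the step as drawn: `C/[N+:2]([O-:1])=[CH:5]/c1ccc(Cl)cc1.C[C:8]#[C:3]C(F)(F)F>>C[N:2]1[O:1][C:8](C)=[C:3](C(F)(F)F)[C@H:5]1c1ccc(Cl)cc1`. As drawn, from left to right, this step is a 1,3-dipolar cycloaddition of a nitrone to an alkyne.

I read the left side atom by atom. In the first molecule, N2 carries a methyl group and a formal plus charge. O1 sits on N2 and carries a formal minus charge. C5 is double-bonded to N2 and holds one hydrogen and the chlorinated benzene ring. In the second molecule, C8 and C3 share a triple bond. C8 holds a methyl group. C3 holds the trifluoromethyl group.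

Now the right side. O1 is bonded to C8 and C5 is bonded to C3, so a ring closes. The formal charges are gone. N2 keeps its methyl group and its bond to O1. The chlorinated ring stays on C5, and C5 is now a stereocentre.

That gives me my list of drawn changes, and I commit to it. Two bonds form: C5-C3 and O1-C8. C5-N2 drops to a single bond. C3-C8 is drawn triple on the left and double on the right.

I fix my terms now. Unless the sentence names something else, read every energy as electronic energy at B3LYP-D3(BJ)/def2-SVP in the gas phase and every barrier as measured from the complex of the two partners. The bond orders are of Wiberg's kind, in the IAO basis and the charges are IAO charges.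

I walk from the reactant end of the path. I keep my eyes on C5-C3 and O1-C8. What are their lengths and bond orders at a point on the climb? The point at 26% of the stretch of the path in which the bonds change has an electronic energy at B3LYP-D3(BJ)/def2-SVP in the gas phase of 14.8 kcal/mol above the complex of the two partners, with 2.45 Å for C5-C3 (bond order 0.13), 2.24 Å for O1-C8 (0.17).

With C5-C3 and O1-C8 in view, where does the transition state lie? 43% of the stretch of the path in which the bonds change lies before the transition state. And how far have C5-C3 and O1-C8 moved in bond order there? At the transition state the two forming bonds stand, on average, at 31% of their change in bond order; under 40% counts as early and over 60% as late, so it is early; the per cent of the stretch measures something else, the place on the way.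

How high is the transition state in which C5-C3 and O1-C8 form? The calculation finds a barrier of 17.4 kcal/mol at B3LYP-D3(BJ)/def2-SVP in the gas phase, in electronic energy, above the complex of the two partners. Right beside it stands a barrier of 18.6 kcal/mol at ωB97M-V/def2-TZVP//B3LYP-D3(BJ)/def2-SVP in the gas phase, in electronic energy, above the complex of the two partners. The path runs in one stage.

I go on to the other side of the top. What are the lengths and bond orders of C5-C3 and O1-C8 at a point there? The point at 76% of the stretch of the path in which the bonds change has an electronic energy at B3LYP-D3(BJ)/def2-SVP in the gas phase of 1.7 kcal/mol below the complex of the two partners, with 1.84 Å for C5-C3 (bond order 0.75), 1.66 Å for O1-C8 (0.79). The point at 76% of that stretch is not the path's end: its energy stands 36.9 kcal/mol above the minimum at the product end of the path. The computed step carries a -38.6 kcal/mol reaction energy at B3LYP-D3(BJ)/def2-SVP in the gas phase, in electronic energy, between the minima at the two ends of the path.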